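Following the step `[CH:4]#[N+:6][NH-:2].C/[CH:1]=[CH:7]\[N+](=O)[O-]>>C[C@@H:1]1[CH:4]=[N:6][NH:2][C@@H:7]1[N+](=O)[O-]` from left to right, which bonds change, where does the transition state lie, and how do the two new bonds relate along the path?

Begin with the groups on the reacting atoms. In `[CH:4]#[N+:6][NH-:2]` the three heavy atoms form a chain. C4 carries one hydrogen and is joined to N6 by a triple bond. N6 bears the positive formal charge and is joined to N2 by a single bond. N2 carries one hydrogen and bears the negative formal charge. In `C/[CH:1]=[CH:7]\[N+](=O)[O-]` the two reacting carbons are joined by a double bond, and each carries one hydrogen. C1 also carries the methyl group, and C7 carries the nitro group.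

The step drawn here, read from left to right, is a 1,3-dipolar cycloaddition of a nitrile imine to an alkene.

Two bonds form, C4-C1 and N2-C7, and each joins an end of the chain to one of the alkene carbons. The product `C[C@@H:1]1[CH:4]=[N:6][NH:2][C@@H:7]1[N+](=O)[O-]` has a ring of five atoms. C1-C7 drops to a single bond. C4-N6, a triple bond in the chain, is drawn as a double bond in the ring. The methyl group stays on C1 and the nitro group stays on C7.

Energies and bond orders now come in. Unless something else is named, an energy here is an electronic energy at B3LYP-D3(BJ)/def2-SVP in the gas phase and a barrier is counted from the complex of the two partners. The bond orders are of Wiberg's kind, in the IAO basis.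

The atoms to watch are C4, C1, N2 and C7, the ends of the two new bonds. In the calculation, once 25% of the stretch of the path in which the bonds change lies behind, the electronic energy at B3LYP-D3(BJ)/def2-SVP in the gas phase has come to 8.4 kcal/mol above the complex of the two partners; C4-C1 measures 2.29 Å (bond order 0.23), N2-C7 measures 2.56 Å (0.14).

Where does the transition state lie? The transition state lies at 30% of the stretch of the path in which the bonds change.

How high does it stand? The calculation finds a barrier that comes to 8.7 kcal/mol in electronic energy above the complex of the two partners at B3LYP-D3(BJ)/def2-SVP in the gas phase. Beside it stands a barrier that comes to 9.6 kcal/mol in electronic energy above the complex of the two partners at ωB97M-V/def2-TZVP//B3LYP-D3(BJ)/def2-SVP in the gas phase.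

How far have the two forming bonds come at the transition state? The two forming bonds have made 24% of their change in bond order at the transition state, on average: by that measure (under 40% early, over 60% late) it is early; where it lies on the way, in per cent of the stretch, is another measure.

Do C4-C1 and N2-C7 change together or one after the other? Along the path N2-C7 lags behind C4-C1. Along the path the bonds change in one stage.

The same two bonds, C4-C1 and N2-C7, are the ones to read once more. Next, once 99% of the stretch of the path in which the bonds change lies behind, the electronic energy at B3LYP-D3(BJ)/def2-SVP in the gas phase has come to 47.2 kcal/mol below the complex of the two partners; C4-C1 measures 1.52 Å (bond order 0.99), N2-C7 measures 1.56 Å (0.94).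

At 99% of that stretch the path is not yet at its end: the energy there lies 11.0 kcal/mol above the minimum at the product end of the path. The step has a reaction energy of -58.2 kcal/mol in electronic energy between the minima at the two ends of the path at B3LYP-D3(BJ)/def2-SVP in the gas phase.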